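Question: which bonds change in `O[CH:9]=[O:1].O[CH2:8][CH2:3][NH2:7]>>O[CH:9]([OH:1])[CH2:8]O.[NH:7]=[CH2:3]`, and how high is the barrier of this step in two kinds of calculation?

`O[CH:9]=[O:1]` is formic acid: C9 carries one hydrogen, a hydroxyl group and the doubly bonded O1. `O[CH2:8][CH2:3][NH2:7]` is ethanolamine: C8 carries a hydroxyl group and two hydrogens, and C3, next to it, carries two hydrogens and the amino group, whose nitrogen is N7 and one of whose hydrogens is H7. This step is classed by the bonds that change in it: a carbon-carbon bond forms, a hydrogen-oxygen bond forms, a carbon-carbon bond breaks, a hydrogen-nitrogen bond breaks, a carbon-nitrogen single bond becomes a double bond and a carbon-oxygen double bond becomes a single bond; the other members are steps that start from two molecules, taken from a public data set and computed anew, that share this pattern. The class takes in which changing bonds share an atom and leaves out all else in a structure; in size the members go up to 10 non-hydrogen atoms.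

At the acid, C8-C9 forms and C9-O1 drops to a single bond. At the amine, C8-C3 breaks and C3-N7 rises to a double bond. N7-H7 breaks as well, and H7 passes from N7 to O1, where H7-O1 forms. The carbon C8 thus changes partner, from C3 to C9, and takes its hydroxyl group along. At the saddle point the reacting atoms C8, C9, O1, H7, N7 and C3 form a ring of six atoms. In `O[CH2:8][CH:9](O)[OH:1]`, C9 now bears two hydroxyl groups, one hydrogen and C8. The second product, `[CH2:3]=[NH:7]`, is methanimine, in which N7 now bears one hydrogen.

On geometries from B3LYP-D3(BJ)/def2-SVP throughout: electronic energies in the gas phase, with barriers from the separated molecules. This step's barrier reads 74.1 kcal/mol at B3LYP-D3(BJ)/def2-SVP and 84.5 kcal/mol at ωB97M-V/def2-TZVP, a move by +10.4 kcal/mol. In its class, 98 steps computed alike, the same change comes to +10.1 kcal/mol in the median and to between +8.2 kcal/mol and +12.1 kcal/mol in eight of ten: this step lies inside that span. For a next step of this class computed alike: add the class's median to the barrier at B3LYP-D3(BJ)/def2-SVP and allow for 2.0 kcal/mol: in eight of ten or more of these steps the sum lay that near the barrier at ωB97M-V/def2-TZVP. Left as it stands, this step's 74.1 kcal/mol at B3LYP-D3(BJ)/def2-SVP lies 10.4 kcal/mol from its barrier at ωB97M-V/def2-TZVP; once the median is added the distance is 0.3 kcal/mol (the sum: 84.2 kcal/mol): within the allowance. The 98 steps counted include this step.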